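In `C[C:7]1=[C:2](N)[C@@H:4]([O:3]O)C1>>C[C@@:7]1([O:3]O)C[CH:4]=[C:2]1N` the bond to be made is C7-O3 and the bond to be broken is C4-O3. The class of this step gathers steps that start from one molecule, drawn from two public data sets and recomputed alike, in each of which, as here, a carbon-oxygen bond forms, a carbon-oxygen bond breaks, a carbon-carbon single bond becomes a double bond and a carbon-carbon double bond becomes a single bond. The sorting looks at the changing bonds and at which of them share an atom, at nothing beyond in the molecule; the members hold up to 10 non-hydrogen atoms. The reactant is a cyclobutene: a four-membered ring of C7, C2, C4 and an unlabelled methylene carbon that links C4 back to C7. The ring double bond joins C7 and C2. C7 bears a methyl group and C2 an amino group. C4 is a stereocentre bearing one hydrogen and a hydroperoxy group. O3 is the oxygen of that group bonded to carbon; the outer oxygen bears the hydrogen. C4 and C7 share no bond, and C2 is joined to both of them, in a three-carbon unit with the hydroperoxy group at one end. The group passes by way of O3 from C4 to C7. At the saddle point the reacting atoms C7, C2, C4 and O3 form a ring of four atoms. C2-C7 drops to a single bond and C4-C2 rises to a double bond. The product is again a cyclobutene, with C7 now a stereocentre bearing the hydroperoxy group beside the methyl group, and C4 a ring alkene carbon with one hydrogen. Counted from the minimum at the reactant end of the path: electronic energies, gas phase, geometries from B3LYP-D3(BJ)/def2-SVP throughout. Between M06-2X/def2-TZVP and ωB97M-V/def2-TZVP this step's barrier moves by -3.9 kcal/mol: from 64.3 kcal/mol to 60.4 kcal/mol. The 302 steps of its class computed alike show -3.6 kcal/mol in the median for that change, eight of ten between -4.7 kcal/mol and -2.9 kcal/mol: this step lies inside that span. Take the barrier at M06-2X/def2-TZVP of a next step computed alike and add the median of its class; the barrier at ωB97M-V/def2-TZVP should lie within 1.1 kcal/mol of that: of the steps counted, eight of ten or more bear that out. This step's own barriers, 64.3 kcal/mol at M06-2X/def2-TZVP and 60.4 kcal/mol at ωB97M-V/def2-TZVP, differ by 3.9 kcal/mol; with the median added the sum reads 60.7 kcal/mol and misses by 0.3 kcal/mol: within the allowance. This step is one of the 302 steps counted.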